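`N#Cc1cccc([C@H:8]2[CH:7]=[C:4](C(F)(F)F)[O:2]2)c1>>N#Cc1cccc(/[CH:8]=[CH:7]/[C:4](C(F)(F)F)=[O:2])c1`

`C[Si](C)(C)[C@H:8]1[CH:7]=[C:4](C(F)(F)F)[O:2]1>>C[Si](C)(C)/[CH:8]=[CH:7]/[C:4](C(F)(F)F)=[O:2]`

One class holds both reactions shown: taken from left to right as drawn, either one is a four-electron ring opening of a 2H-oxete.

The same core runs through both reactions. The left-hand side of each is a four-membered ring of one oxygen and three carbons, with one double bond in the ring. Going round that ring, the atoms are O2, C4, C7 and C8; C4 carries a trifluoromethyl group and is double-bonded to C7, and C8 is bonded back to O2. The right-hand side of each is an open chain: C8 is double-bonded to C7, and C7 is bonded to C4, now a ketone carbon that keeps the trifluoromethyl group.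

The bond changes read alike in the two members. O2-C8 breaks, and that opens the ring. C7-C8 rises to a double bond, O2-C4 rises to a double bond, and C4-C7 drops to a single bond.

One group differs, and it stands on C8. In the 3-cyanophenyl member a benzene ring is bonded to C8 through one of its carbons, and the cyano group is further off, meta to C8 on that benzene ring. In the trimethylsilyl member a silicon atom with three methyl groups is bonded to C8. On the left-hand side the group is on the ring carbon that holds O2; on the right-hand side it is on the C8 end of the new carbon-carbon double bond. In both members, then, the group is on an atom whose bonds change.

Reaction energies are ranked with their signs, the more negative being the lower, and not ranked at 1.0 kcal/mol or less apart; reactants and products keep their gas-phase structures, and the solvent model is applied to these in a single-point calculation; what is compared throughout is the electronic reaction energy at B3LYP-D3(BJ)/def2-SVP; either member's reaction energy is a difference between the reactant and the product, each at its lowest located minimum: right-hand side less left-hand side.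

In the gas phase, -32.1 kcal/mol is computed as the reaction energy of the 3-cyanophenyl member, -27.7 kcal/mol as that of the trimethylsilyl member; the 3-cyanophenyl member's reaction energy is the lower of the two, by 4.4 kcal/mol.

For the reaction energy in a conductor-like polarizable continuum model of toluene the calculation returns -32.9 kcal/mol for the 3-cyanophenyl member and -28.0 kcal/mol for the trimethylsilyl member: the 3-cyanophenyl member is lower in reaction energy by 4.9 kcal/mol.

The difference, the trimethylsilyl member's reaction energy less the 3-cyanophenyl member's, is itself a reaction energy: that of a formal exchange, the trimethylsilyl member's reaction run forwards and the 3-cyanophenyl member's run backwards.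

Putting the conductor-like model of toluene in place of the gas phase shifts the 3-cyanophenyl member's reaction energy by -0.8 kcal/mol and the trimethylsilyl member's by -0.3 kcal/mol: the difference goes from +4.4 kcal/mol to +4.9 kcal/mol, a change of 0.5 kcal/mol.

For this class the count runs over 368 pairs, which draw on 264 reactions: a reaction energy shifts by 0.5 kcal/mol in the median, a difference by 0.3 kcal/mol (sizes only); eight in ten differences change by 0.6 kcal/mol at most; a lower member is named in the gas phase in 303 pairs; in the conductor-like model of toluene that member stays lower in 295, gives way in none, and the call is too close in 8; this pair is part of that count.

Looking ahead to the next pair of this class, the difference in the gas phase serves as the estimate in the conductor-like model of toluene, to within 0.6 kcal/mol eight times out of ten; in 295 of the 303 ranked pairs the lower member stays the same; for a single reaction energy the median shift is 0.5 kcal/mol, above the difference's 0.3 kcal/mol yet under two times that; the accuracy of the continuum model is not what these counts test.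

Held against that rule, this pair's difference changes by 0.5 kcal/mol, within the rule's 0.6 kcal/mol; and the 3-cyanophenyl member keeps the lower reaction energy from the gas phase to the conductor-like model of toluene.

How often such an estimate holds was counted on some computed cases of the class; for further cases it may hold less often.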